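In `[CH:2]#[N+:7][CH2-:4].O=[N+]([O-])/[CH:5]=[CH:8]/C1CC1>>O=[N+]([O-])[C@@H:5]1[CH:2]=[N:7][CH2:4][C@H:8]1C1CC1`, the alkene carries a nitro group on C5 and a cyclopropyl group on C8, each of these carbons holds one hydrogen besides, and the two groups stand trans across the double bond. The other partner, `[CH:2]#[N+:7][CH2-:4]`, bears no substituent at all: its three heavy atoms form the chain C2, N7, C4, with one hydrogen on C2 and two on C4. N7 is joined to C2 by a triple bond and to C4 by a single bond, and as drawn N7 bears a formal positive charge and C4 a formal negative charge. The nitro group has formal charges of its own, and they stand unchanged in the product. The cyclopropyl group keeps its three-membered ring in `O=[N+]([O-])[C@@H:5]1[CH:2]=[N:7][CH2:4][C@H:8]1C1CC1`. The labels fix which ends meet: C2 bonds to C5, the carbon with the nitro group, and C4 bonds to C8, the carbon with the cyclopropyl group. C2-C5 forms and C4-C8 forms in the same step. The product is a five-membered ring of four carbons and one nitrogen, read around as N7, C2, C5, C8, C4. The carbon-nitrogen triple bond of the chain appears there as a double bond, the formal charges of the chain are gone, and the former alkene carbons are two adjacent ring carbons joined by a single bond, each of them a stereocentre. On the calculated path all of this is one step with one saddle point. How high does that saddle point stand? Each number in a solvent rests on single points at the gas-phase geometries, in electronic energy at B3LYP-D3(BJ)/def2-SVP, and is set against the gas phase; the barrier is counted from the complex of the two partners; up to 0.5 kcal/mol counts as about the same. The calculation gives the step a barrier of 7.4 kcal/mol in the gas phase. In the conductor-like model acetonitrile lowers the barrier by 0.6 kcal/mol and toluene lowers it by 0.3 kcal/mol: the second counts as about the same as in the gas phase. C2 keeps its hydrogen and C4 its two through the step, as C5 and C8 keep theirs. In SMD acetonitrile leaves the barrier unchanged to the tenth of a kcal/mol and toluene leaves it unchanged to the tenth of a kcal/mol: both count as about the same as in the gas phase. For acetonitrile SMD leaves the barrier 0.6 kcal/mol above the conductor-like model's, the larger of the two gaps between the models. The charges are IAO charges. The labelled atoms are C2, N7 and C4 of the chain and the alkene carbons C5 and C8: at them C2-C5 and C4-C8 form and C5-C8 drops to a single bond. At the transition state the labelled atoms bear 0.13 e less charge, signs aside, than at the reactant end of the path. Of every 100 steps computed alike whose labelled atoms bear over 0.10 e less charge, signs aside, at the transition state, acetonitrile in the conductor-like model lowers the barrier in 31, leaves it about the same in 35 and raises it in 34: this step is one of the 31 with the lower barrier; in SMD acetonitrile leaves this step's barrier about the same.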